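Which bonds change when the chlorine-bearing molecule and the nitro-bearing alkene of this reaction join, and how high is the barrier of that step?

The answer starts from the groups on the reacting atoms, and the reaction as drawn shows them: `Cl[C:5]#[N+:4][N-:2]c1ccccc1.O=[N+]([O-])[CH:9]=[CH2:8]>>O=[N+]([O-])[C@H:9]1[C:5](Cl)=[N:4][N:2](c2ccccc2)[CH2:8]1`. The chlorine-bearing molecule has a chain of three heavy atoms, C5, N4 and N2. C5 carries the chlorine and is joined to N4 by a triple bond. N4 bears a formal positive charge and has no substituent beyond its two neighbours in the chain. N2 bears a formal negative charge and carries the phenyl ring. The two ends of this chain are thus C5 with its chlorine and N2 with its phenyl ring.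

In the alkene, C9 and C8 are joined by a double bond. C9 carries the nitro group and one hydrogen, while C8 is the methylene end, with two hydrogens.

The product shows how the two molecules meet. The chlorine-bearing end, C5, is bonded to the nitro-bearing carbon, C9, and the phenyl-bearing end, N2, is bonded to the methylene end, C8. Two bonds form in the same step, C5-C9 and N2-C8. The product has a ring of five atoms, read round as C5, N4, N2, C8 and C9, and the ring atoms bear no formal charge. The chlorine stays on C5, the phenyl ring on N2 and the nitro group on C9, which also keeps its hydrogen. At the saddle point, the reacting atoms form a ring of five atoms.

No structure was relaxed in a solvent: each number there rests on single points at the gas-phase geometries and is set against the gas phase; energies are electronic, at B3LYP-D3(BJ)/def2-SVP, the barrier counted from the complex of the two partners; 0.5 kcal/mol or less counts as about the same. For the step as drawn, the calculation finds a barrier of 3.2 kcal/mol in the gas phase. In the conductor-like model acetonitrile lowers the barrier by 0.2 kcal/mol and toluene lowers it by 0.1 kcal/mol: both count as about the same as in the gas phase. In SMD acetonitrile lowers the barrier by 0.3 kcal/mol and toluene lowers it by 0.3 kcal/mol: both count as about the same as in the gas phase. For each solvent the two continuum models, the conductor-like one and SMD, give barriers within 0.5 kcal/mol of each other. The charges are IAO charges. The labelled atoms are C5 with its chlorine, N4, N2 with its phenyl ring, C9 with its nitro group, and C8: at them C5-C9 and N2-C8 form, C5-N4 drops to a double bond and C9-C8 drops to a single bond. At the transition state the labelled atoms bear 0.13 e less charge, signs aside, than at the reactant end of the path. Take 100 steps computed alike whose labelled atoms bear over 0.10 e less charge, signs aside, at the transition state: acetonitrile in the conductor-like model lowers the barrier in 31 of them, leaves it about the same in 35 and raises it in 34; this step is among the 35 with about the same barrier; in SMD acetonitrile leaves this step's barrier about the same.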